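Two bonds have to be made and one broken in `[NH:8]=[CH2:5].CN[O:4][CH3:2]>>CN[O:4][CH2:5][NH:8][CH3:2]`: C2-N8 and C5-O4 are new, C2-O4 is lost. The steps of one class all share one pattern of changing bonds between the same elements; in this step a carbon-nitrogen bond forms, a carbon-oxygen bond forms, a carbon-oxygen bond breaks and a carbon-nitrogen double bond becomes a single bond; the members are steps that start from two molecules, taken from a public data set and computed anew. For the class it counts which bonds change and which of them share an atom, nothing else in the molecules; no member has more than 10 non-hydrogen atoms.

What are the two molecules? The imine `[NH:8]=[CH2:5]` has a methylene end, C5, with two hydrogens, doubly bonded to N8, and N8 bears one hydrogen. The partner `CN[O:4][CH3:2]` is an open chain of four heavy atoms: a methyl group on a nitrogen that bears one hydrogen, that nitrogen on O4, and O4 on the methyl carbon C2. Neither molecule carries a formal charge as drawn.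

Which atom changes its partner? The methyl carbon C2 passes from O4 to N8, and O4 takes up C5 in the same step. C5-N8 drops to a single bond.

What do the reacting atoms form at the saddle point? C2, O4, C5 and N8 stand in a ring of four atoms.

What is new in the product? In `CN[O:4][CH2:5][NH:8][CH3:2]`, C5 is a methylene carbon between O4 and N8, and N8 bears a methyl group, one hydrogen and C5.

Counted from the separated molecules: electronic energies, gas phase, geometries from B3LYP-D3(BJ)/def2-SVP throughout. -2.6 kcal/mol: by so much this step's barrier moves from M06-2X/def2-TZVP, 76.4 kcal/mol, to ωB97M-V/def2-TZVP, 73.8 kcal/mol. Of its class 70 steps are computed alike: for them that move has a median of -2.6 kcal/mol, and eight of ten lie between -3.7 kcal/mol and -1.7 kcal/mol: this step lies inside that span. For a next step computed alike expect the barrier at ωB97M-V/def2-TZVP within 1.1 kcal/mol of its barrier at M06-2X/def2-TZVP plus the class's median: eight of ten or more of the counted steps lay inside. This step's own barriers, 76.4 kcal/mol at M06-2X/def2-TZVP and 73.8 kcal/mol at ωB97M-V/def2-TZVP, differ by 2.6 kcal/mol; once the median is added the distance is 0.0 kcal/mol (the sum: 73.8 kcal/mol): within the allowance. This step is one of the 70 steps counted.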